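The groups next to the reacting atoms can be read straight from the drawing. In the azide `Clc1ccc([N:6]=[N+:4]=[N-:7])cc1`, N6 carries a para-chlorophenyl ring, N4 is the central nitrogen with the formal positive charge, and N7 is the terminal nitrogen with the formal negative charge. In the alkyne `CC(=O)OC[C:9]#[C:2]C`, C9 bears a methylene group that links it to the acetate ester, and C2 bears a methyl group. Both carbons of the triple bond thus carry a carbon substituent, and no hydrogen stands on either. The two ends of the alkyne differ, so the way the nitrogen ends meet the carbon ends decides which isomer is drawn.

The reaction as drawn is `Clc1ccc([N:6]=[N+:4]=[N-:7])cc1.CC(=O)OC[C:9]#[C:2]C>>CC(=O)OC[c:9]1[n:6](-c2ccc(Cl)cc2)[n:4][n:7][c:2]1C`. As drawn, from left to right, this step is a 1,3-dipolar cycloaddition of an azide to an alkyne. Two bonds form, N6-C9 and N7-C2. The product holds a five-membered ring of three nitrogens and two carbons. The aryl ring stays on N6 and the ester-bearing methylene stays on C9, so these two groups stand on neighbouring ring atoms, and the methyl group stays on C2, next to N7. C9-C2, a triple bond in the alkyne, is a ring bond in the product, and N4-N7 lies in that ring as well.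

For the bonds along the path, charges are IAO charges and bond orders are Wiberg bond orders in the IAO basis. Where does the transition state lie? The transition state is reached at 29% of the stretch of the path in which the bonds change. How far have the two forming bonds come at that point? The two forming bonds have made 22% of their change in bond order at the transition state, on average: by that measure (under 40% early, over 60% late) it is early; where it lies on the way, in per cent of the stretch, is another measure. The path has a single stage.

For the energies, the level is B3LYP-D3(BJ)/def2-SVP in the gas phase, the energies are given in electronic energy and a barrier is counted from the complex of the two partners, unless something else is named. How high is the transition state? The calculation gives a 21.3 kcal/mol barrier above the complex of the two partners, in electronic energy at B3LYP-D3(BJ)/def2-SVP in the gas phase. Beside it stands a 25.2 kcal/mol barrier above the complex of the two partners, in electronic energy at ωB97M-V/def2-TZVP//B3LYP-D3(BJ)/def2-SVP in the gas phase.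

Further along the path, the atoms to watch are N6, C9, N7 and C2, the two pairs that the new bonds join. For these pairs, at 49% of the stretch of the path in which the bonds change, the electronic energy at B3LYP-D3(BJ)/def2-SVP in the gas phase is 14.3 kcal/mol above the complex of the two partners, with N6-C9 at 2.08 Å (bond order 0.48), N7-C2 at 1.83 Å (0.65). The same pairs, N6 with C9 and N7 with C2, remain in view. Next along the path, at 97% of that stretch the energy is -43.4 kcal/mol, with N6-C9 at 1.50 Å (bond order 1.11), N7-C2 at 1.38 Å (1.26). The point at 97% of that stretch is not the path's end: its energy stands 20.7 kcal/mol above the minimum at the product end of the path. Overall, the step has a reaction energy that comes to -64.1 kcal/mol between the minima at the two ends of the path, in electronic energy at B3LYP-D3(BJ)/def2-SVP in the gas phase.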